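What does the barrier of the step `CC(N)(N)[CH:2]1C[CH:3]1C.[OH2:5]>>CC(N)(N)[CH2:2]C[CH:3](C)[OH:5]` come to, and how far and which way is it corrected? The ring of atoms in which the bonds change, at the saddle point, has four members: C2, C3, O5 and H5. This step is classed by the bonds that change in it: a carbon-hydrogen bond forms, a carbon-oxygen bond forms, a carbon-carbon bond breaks and a hydrogen-oxygen bond breaks; the other members are steps that start from two molecules, taken from a public data set and computed anew, that share this pattern. Membership goes by the changing bonds and by which of them share an atom, not by what else the molecules bear; the largest member has 10 non-hydrogen atoms. One reactant, `C[CH:3]1C[CH:2]1C(C)(N)N`, is a cyclopropane, a three-membered carbon ring in which C2 and C3 are bonded to each other and to a methylene carbon. C2 bears one hydrogen and a carbon substituent, and that substituent carbon carries two amino groups and a methyl group. C3 bears one hydrogen and a methyl group. The other reactant, `[OH2:5]`, is water, with O5 bonded to H5 and to a further hydrogen. The ring bond C2-C3 breaks, and in the water molecule the O5-H5 bond breaks. The two fragments of water add across the two ring carbons: the C2-H5 bond forms at one, and the C3-O5 bond forms at the other. The product, `C[CH:3]([OH:5])C[CH2:2]C(C)(N)N`, is an open-chain amino alcohol. In it C3 bears the hydroxyl group of O5, and C2 is a methylene carbon that has gained H5.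

Measured from the separated molecules, the two barriers share one level, B3LYP-D3(BJ)/def2-SVP, which also gave geometries and harmonic frequencies; each gas counts as ideal, 1 atm, 298.15 K; in this class two molecules meet at the saddle point. A free energy of activation holds more than the electronic barrier: the changes in zero-point energy and thermal enthalpy, and the entropy change times minus the temperature. A correction of +7.9 kcal/mol leads from this step's barrier of 60.9 kcal/mol in electronic energy to 68.8 kcal/mol in free energy. By itself the entropy term is +10.7 kcal/mol: two molecules that moved freely are one unit at the saddle point, and that motion is now vibration. The class is counted over 66 steps: their median correction is +7.8 kcal/mol, and four in five of them fall between +6.5 kcal/mol and +9.8 kcal/mol; the step told here lies inside that range. With only the electronic barrier of a further step in hand: add 7.8 kcal/mol, keep 2.0 kcal/mol as margin; at least four of five counted steps lay inside. For this step the sum is 68.7 kcal/mol, the computed barrier 68.8 kcal/mol: a gap of 0.1 kcal/mol, inside the margin. This step's electronic barrier is better taken from ωB97M-V/def2-TZVP, which on the same geometries gives 68.6 kcal/mol.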